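What can be read off the drawn structures before any number is asked for? The azide `c1ccc(C[N:3]=[N+:9]=[N-:7])cc1` carries a benzyl group on N3, while N7 at the other end of the three-nitrogen chain carries nothing and N9 sits between them. The alkene `COC[CH:5]=[CH2:4]` carries a methoxymethyl group on C5, and C4 is a plain methylene end. Each partner therefore has one substituted and one bare reacting end, and the two can be joined in two ways.

Which bonds does each way make? On the substituted carbon at substituted nitrogen path, N3-C5 forms and N7-C4 forms, giving `COC[C@@H:5]1[CH2:4][N:7]=[N:9][N:3]1Cc1ccccc1`, in which the benzyl-bearing nitrogen and the methoxymethyl-bearing carbon are neighbours. On the substituted carbon at terminal nitrogen path, N3-C4 forms and N7-C5 forms, giving `COC[C@@H]1CN(Cc2ccccc2)N=N1`, in which the two substituted atoms are separated by the methylene carbon. Either product is a ring of five atoms as drawn.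

What would one say from the structures alone? The forecaster reasoned that the methoxymethyl group would polarise the alkene only weakly. It mistook N7 for the nucleophile-like end of the azide, which is in fact the substituted nitrogen N3, and so reasoned that N7 should seek the unsubstituted C4, which would leave N3 to take C5. The forecaster thought that placing the two substituents side by side would carry a penalty, but it expected that penalty to be small. The forecaster expected that the substituted carbon at substituted nitrogen path would have the lower barrier.

Before any verdict, the convention has to be known: what follows is electronic energy at ωB97M-V/def2-TZVP on geometries from B3LYP-D3(BJ)/def2-SVP in the gas phase wherever nothing else is named, with each barrier counted from the separated molecules. On the barriers, the blind forecast that the substituted carbon at substituted nitrogen path would have the lower barrier does not hold: the barrier in electronic energy above the separated molecules at ωB97M-V/def2-TZVP//B3LYP-D3(BJ)/def2-SVP in the gas phase on the substituted carbon at substituted nitrogen path, 17.7 kcal/mol, and that on the substituted carbon at terminal nitrogen path, 17.9 kcal/mol, are about the same.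

How wide is the gap between the rivals? In the calculation, the barrier in electronic energy above the separated molecules at ωB97M-V/def2-TZVP//B3LYP-D3(BJ)/def2-SVP in the gas phase of the substituted carbon at terminal nitrogen path and that of the substituted carbon at substituted nitrogen path lie 0.2 kcal/mol apart, which counts as about the same. Does the geometry's own level separate them? There, the barrier in electronic energy above the separated molecules at B3LYP-D3(BJ)/def2-SVP in the gas phase on the substituted carbon at substituted nitrogen path, 10.2 kcal/mol, and that on the substituted carbon at terminal nitrogen path, 10.1 kcal/mol, are about the same. And where do the two paths end? For the products, the reaction energy in electronic energy between the separate, relaxed molecules of the two sides at ωB97M-V/def2-TZVP//B3LYP-D3(BJ)/def2-SVP in the gas phase on the substituted carbon at substituted nitrogen path, -35.2 kcal/mol, and that on the substituted carbon at terminal nitrogen path, -34.2 kcal/mol, are about the same.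

What, then, do the two saddle points look like? In both, the reacting atoms form a ring of five atoms. The lengths come next. In the optimised structure, N3-C5 at the transition state of the substituted carbon at substituted nitrogen path, 2.19 Å, is longer than N7-C4, 2.13 Å. For the rival, N3-C4 at the transition state of the substituted carbon at terminal nitrogen path, 2.14 Å, and N7-C5, 2.16 Å, are about the same.

A length alone does not tell how much of a bond has been made, and a measure is needed: by bond order is meant the Wiberg bond order in the IAO basis, at B3LYP-D3(BJ)/def2-SVP. By that measure, the mean share of their change in bond order that the two forming bonds have made at the transition state of the substituted carbon at substituted nitrogen path, 34%, and that at the transition state of the substituted carbon at terminal nitrogen path, 35%, are about the same. As to the position along the path, the transition state is early in both paths. How evenly do the changing bonds move within each saddle point? On this count, the synchronicity at the transition state of the substituted carbon at substituted nitrogen path, 0.91, is smaller than that at the transition state of the substituted carbon at terminal nitrogen path, 0.99.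

Which path is to be named, with all of this on hand? By the computed barriers, the substituted carbon at substituted nitrogen path and the substituted carbon at terminal nitrogen path lie too close to name a winner.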